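Start with what is drawn: `COC(=O)[C:5]#[N+:8][N-:9]C.CC(C)[C:4]#[C:1]C>>COC(=O)[c:5]1[n:8][n:9](C)[c:4](C(C)C)[c:1]1C`. In the nitrile imine, C5 carries the ester group and N9 carries a methyl group, with N8 between them. In the alkyne, C4 carries the isopropyl group and C1 carries a methyl group. What has to happen? Two bonds must form, C5-C1 and N9-C4, and a ring of five atoms closes. The step drawn here, read from left to right, is a 1,3-dipolar cycloaddition of a nitrile imine to an alkyne.

How high should the climb be? From these structures the forecaster reasoned that the dipole was reactive and high in energy. It expected the ester group on C5 to help the two molecules interact. It thought the unactivated internal alkyne would work against this and the isopropyl group near N9 should add some cost.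

And where should the step end? The forecaster reasoned that two pi bonds would be traded for two new sigma bonds. It expected the dipole to give up its high-energy character and the new ring to bring stabilisation of its own.

Now for the calculation: unless the sentence names something else, read every energy as electronic energy at ωB97M-V/def2-TZVP on geometries from B3LYP-D3(BJ)/def2-SVP in the gas phase and every barrier as measured from the separated molecules. The calculation gives a barrier of 9.7 kcal/mol at ωB97M-V/def2-TZVP//B3LYP-D3(BJ)/def2-SVP in the gas phase, in electronic energy, above the separated molecules. The blind forecast of 13.0 kcal/mol for the barrier in electronic energy above the separated molecules at ωB97M-V/def2-TZVP//B3LYP-D3(BJ)/def2-SVP in the gas phase was 3.3 kcal/mol too high.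

What happens when you leave the bare electronic energy? Zero-point energy is the vibrational energy that a molecule keeps even at absolute zero. With that term in place you read a barrier of 10.5 kcal/mol at ωB97M-V/def2-TZVP//B3LYP-D3(BJ)/def2-SVP in the gas phase, in electronic energy with zero-point energy, above the separated molecules. The next kind of energy brings a barrier of 10.0 kcal/mol at ωB97M-V/def2-TZVP//B3LYP-D3(BJ)/def2-SVP in the gas phase, in enthalpy, above the separated molecules. Free energy comes after that, with a barrier of 24.4 kcal/mol at ωB97M-V/def2-TZVP//B3LYP-D3(BJ)/def2-SVP in the gas phase, in free energy (harmonic, 1 atm), above the separated molecules. Treat the low modes after Grimme and you arrive at a barrier of 24.6 kcal/mol at ωB97M-V/def2-TZVP//B3LYP-D3(BJ)/def2-SVP in the gas phase, in free energy (low modes after Grimme, 1 atm), above the separated molecules. Now change the standard state, and the same saddle point shows a barrier of 22.7 kcal/mol at ωB97M-V/def2-TZVP//B3LYP-D3(BJ)/def2-SVP in the gas phase, in free energy (low modes after Grimme, 1 M), above the separated molecules. Go back to the harmonic treatment at that standard state and you find a barrier of 22.5 kcal/mol at ωB97M-V/def2-TZVP//B3LYP-D3(BJ)/def2-SVP in the gas phase, in free energy (harmonic, 1 M), above the separated molecules.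

From where do you count? So far the zero has been the separated molecules. Start from the complex that they form and you read a barrier of 13.7 kcal/mol at ωB97M-V/def2-TZVP//B3LYP-D3(BJ)/def2-SVP in the gas phase, in electronic energy, above the complex of the two partners. The free-energy count from that complex comes to a barrier of 15.9 kcal/mol at ωB97M-V/def2-TZVP//B3LYP-D3(BJ)/def2-SVP in the gas phase, in free energy (low modes after Grimme, 1 M), above the complex of the two partners.

Where does the step lead? The path has a reaction energy of -108.2 kcal/mol at ωB97M-V/def2-TZVP//B3LYP-D3(BJ)/def2-SVP in the gas phase, in electronic energy, between the minima at the two ends of the path. The geometry level shows a reaction energy of -103.7 kcal/mol at B3LYP-D3(BJ)/def2-SVP in the gas phase, in electronic energy, between the minima at the two ends of the path. The separated species give a reaction energy of -112.4 kcal/mol at ωB97M-V/def2-TZVP//B3LYP-D3(BJ)/def2-SVP in the gas phase, in electronic energy, between the separate, relaxed molecules of the two sides. The blind forecast of -80.0 kcal/mol for the reaction energy in electronic energy between the separate, relaxed molecules of the two sides at ωB97M-V/def2-TZVP//B3LYP-D3(BJ)/def2-SVP in the gas phase was 32.4 kcal/mol too high.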